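The forecaster saw the drawn structures, the bonds that change, the level, the medium and the question, and it saw no number of the calculation. The reaction as drawn is `Cc1ccc(/[N:5]=[CH:8]/[C:1](C)=[N+:2]=[N-:7])cc1>>Cc1ccc(-[n:5]2[cH:8][c:1](C)[n:2][n:7]2)cc1`. As drawn, from left to right, this step is a ring closure of an alpha-diazoimine to a 1,2,3-triazole.

In the open chain the para-tolyl group stands on N5. N5 is double-bonded to C8, C8 is joined to C1, and C1 bears the methyl group and the diazo unit, with N2 attached to C1 and N7 at the end. As drawn, N2 carries a positive and N7 a negative formal charge, while the product carries neither. One bond forms, N5-N7, and none breaks. The product holds a five-membered ring of two carbons and three nitrogens, with the tolyl group on one ring nitrogen and the methyl group on a ring carbon.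

The forecaster reasoned that N7 would bend toward N5 along the conjugated chain. It expected the formal charges of the diazo unit to be discharged as the new bond formed. The main cost should lie in bending the diazo unit and in any rotation about C1-C8 that brought the two nitrogens into range. The forecaster judged that the tolyl group would draw density from N5 and make it a weaker partner. That effect should push the barrier up a little. The forecaster reasoned that the stabilisation of the finished triazole would keep the barrier in check. The forecast barrier would rest on these opposing terms.

The forecaster pictured a transition state with N7 bent in and N5 pyramidalized only slightly. The forecaster assumed that the two nitrogens would start some way apart in the conformer ready to react. The forecaster reasoned that the forming distance would lie between that start and the short product bond. It reasoned that the transition state would then be central and like neither end.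

From here on, energies are given in free energy (low modes after Grimme, 1 atm) at ωB97M-V/def2-TZVP//B3LYP-D3(BJ)/def2-SVP in the gas phase, unless something else is named, and a barrier is counted from the minimum at the reactant end of the path. The path has a single stage. The calculation locates a saddle point with a single imaginary frequency of 167i cm-1. How high does that saddle point stand? The barrier in free energy (low modes after Grimme, 1 atm) above the minimum at the reactant end of the path in the gas phase, always with the saddle point and the minima on both sides as optimised at B3LYP-D3(BJ)/def2-SVP, comes to 6.5 kcal/mol at B3LYP-D3(BJ)/def2-SVP, 6.9 kcal/mol at B3LYP/6-31G(d), 9.6 kcal/mol at M06-2X/6-31G(d), 7.9 kcal/mol at ωB97X-D/def2-SVP and 8.7 kcal/mol at ωB97M-V/def2-TZVP. The blind forecast of 18.0 kcal/mol for the barrier in free energy (low modes after Grimme, 1 atm) above the minimum at the reactant end of the path at ωB97M-V/def2-TZVP//B3LYP-D3(BJ)/def2-SVP in the gas phase was 9.3 kcal/mol too high.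

Continuum media come next. Going from the gas phase to a conductor-like polarizable continuum model of acetonitrile at B3LYP-D3(BJ)/def2-SVP, in electronic energy, moves the barrier, counted from the minimum at the reactant end of the path, by 0.7 kcal/mol, which counts as about the same. Going from the gas phase to a conductor-like polarizable continuum model of toluene at B3LYP-D3(BJ)/def2-SVP, in electronic energy, moves the barrier, counted from the minimum at the reactant end of the path, by 0.4 kcal/mol, which counts as about the same. Between the open chain and the ring lies a -23.6 kcal/mol reaction energy in free energy (low modes after Grimme, 1 atm) between the minima at the two ends of the path at ωB97M-V/def2-TZVP//B3LYP-D3(BJ)/def2-SVP in the gas phase.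

The next question is the forming bond. The optimised structures have N5-N7 measuring 1.35 Å at the product end of the path and N5-N7 measuring 2.31 Å at the transition state. The forecast of 2.05 Å for N5-N7 was 0.26 Å too short.

For the electronic picture, by bond order is meant the Wiberg bond order in the IAO basis, by charge the IAO charge, at B3LYP-D3(BJ)/def2-SVP. For the nitrogen bearing the tolyl group the calculation has N5 with a charge of -0.30 e at the reactant end of the path and N5 with a charge of -0.27 e at the transition state. For the terminal nitrogen of the diazo unit there are N7 with a charge of -0.08 e at the reactant end of the path and N7 with a charge of -0.04 e at the transition state.

How far have the bonds come? The saddle point shows an N5-N7 bond order of 0.29, a C8-C1 bond order of 1.22 and an N5-C8 bond order of 1.64. The diazo unit shows an N2-N7 bond order of 2.23. N5-N7 has covered 19% of the way to its product bond order. The blind forecast that the transition state would be central does not hold: this is an early transition state.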